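The bonds at issue in `O=[S@@:1](C1OCCO1)[O:7][CH2:2][C:5]#[CH:3]>>O=[S:1](C1OCCO1)([CH:3]=[C:5]=[CH2:2])=[O:7]` are C3-S1, which has to be made, and C2-O7, which has to be broken. As drawn, from left to right, this step is a [2,3] rearrangement of a propargyl sulfinate to an allenyl sulfone. In the reactant `[CH:3]#[C:5][CH2:2][O:7][S@@:1](=O)C1OCCO1`, the sulfur S1 is drawn as a stereocentre and carries three groups: one doubly bonded oxygen, the singly bonded O7, and a carbon of a five-membered ring of three carbons and two oxygens, the ring carbon that stands between the two ring oxygens. O7 is bonded to the methylene carbon C2, and C2 to C5, the inner carbon of a terminal alkyne whose outer carbon, C3, bears one hydrogen. At the saddle point the reacting atoms S1, O7, C2, C5 and C3 form a ring of five atoms. In the product `[CH2:2]=[C:5]=[CH:3][S:1](=O)(=[O:7])C1OCCO1`, S1 is bonded to C3, which keeps its hydrogen, and O7-S1 rises to a double bond. C5-C2 rises to a double bond as well, and C3-C5, triple in the reactant, is a double bond here, with C2 as the methylene end of the allene. Gas phase, electronic energies, barriers from the reactant at its lowest located minimum; the geometries come from B3LYP-D3(BJ)/def2-SVP. -5.5 kcal/mol: by so much this step's barrier moves from B3LYP-D3(BJ)/def2-SVP, 34.5 kcal/mol, to ωB97M-V/def2-TZVP, 29.0 kcal/mol. Of its class 85 steps are computed alike: for them that move has a median of -4.6 kcal/mol, and eight of ten lie between -6.4 kcal/mol and +0.5 kcal/mol: this step lies inside that span. The steps scatter around the class's median move, -4.6 kcal/mol, by more than its size, so mind the allowance first; the ωB97M-V/def2-TZVP barrier of a next step computed alike is estimated from its B3LYP-D3(BJ)/def2-SVP barrier by adding the class's median, and 5.1 kcal/mol is the allowance: in the class itself that held for eight of ten or more of the steps. With nothing added this step's barriers at B3LYP-D3(BJ)/def2-SVP and at ωB97M-V/def2-TZVP lie 5.5 kcal/mol apart; the class's median added gives a sum of 29.9 kcal/mol, 0.9 kcal/mol away: within the allowance. The 85 steps counted include this step.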